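The reactant `CCC(=O)C(C)CO` is a ketone with a hydroxyl group two carbons away from the carbonyl carbon. With labels it reads `C[CH2:9][C:6](=O)[CH:1](C)[CH2:5][OH:4]`. The carbonyl carbon C6 carries an ethyl group through C9 on one side. On the other side it carries C1, which bears a methyl group and the hydroxymethyl arm C5 with O4 and H4.

Which bonds must change to reach the three products `C[CH:1]=[C:6]=O`, `[CH2:5]=[O:4]` and `C[CH3:9]`? O4-H4 breaks, C1-C5 breaks and C9-C6 breaks, while C9-H4 forms. C5-O4 rises to a double bond and gives the aldehyde. C1-C6 rises to a double bond and gives the ketene. The ethyl group leaves with the hydroxyl hydrogen as ethane.

How are the reacting atoms arranged at the saddle point? H4, O4, C5, C1, C6 and C9 form a ring of six atoms there.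

Where do the geometries come from? The saddle point and the minima on both sides were optimised at B3LYP-D3(BJ)/def2-SVP in the gas phase, and every other level enters as a single point on those structures. A convention is needed ahead of the energies: what follows is electronic energy at B3LYP-D3(BJ)/def2-SVP in the gas phase wherever nothing else is named, with each barrier counted from the minimum at the reactant end of the path.

How high is the barrier at the level of the geometries? The optimised structures yield a barrier in electronic energy above the minimum at the reactant end of the path at B3LYP-D3(BJ)/def2-SVP in the gas phase that comes to 82.3 kcal/mol.

What does the same saddle point cost when the dispersion term is left out? The single points yield a barrier in electronic energy above the minimum at the reactant end of the path at B3LYP/def2-SVP//B3LYP-D3(BJ)/def2-SVP in the gas phase that comes to 82.8 kcal/mol.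

What comes out at the next level? Here the calculation finds a barrier in electronic energy above the minimum at the reactant end of the path at M06-2X/def2-TZVP//B3LYP-D3(BJ)/def2-SVP in the gas phase that comes to 88.8 kcal/mol.

And at the remaining level? The result is a barrier in electronic energy above the minimum at the reactant end of the path at ωB97M-V/def2-TZVP//B3LYP-D3(BJ)/def2-SVP in the gas phase that comes to 88.7 kcal/mol.

What is the energy change across the step? The level of the geometries has a reaction energy in electronic energy between the minima at the two ends of the path at B3LYP-D3(BJ)/def2-SVP in the gas phase that comes to 36.0 kcal/mol. Leaving out the dispersion term leads to a reaction energy in electronic energy between the minima at the two ends of the path at B3LYP/def2-SVP//B3LYP-D3(BJ)/def2-SVP in the gas phase that comes to 33.3 kcal/mol. The other two levels yield a reaction energy in electronic energy between the minima at the two ends of the path at M06-2X/def2-TZVP//B3LYP-D3(BJ)/def2-SVP in the gas phase that comes to 39.7 kcal/mol and a reaction energy in electronic energy between the minima at the two ends of the path at ωB97M-V/def2-TZVP//B3LYP-D3(BJ)/def2-SVP in the gas phase that comes to 39.2 kcal/mol.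

How do the barriers stand against that of the geometries' own level? As for the dispersion term, at B3LYP-D3(BJ)/def2-SVP, in electronic energy, the D3(BJ) dispersion term moves the barrier, counted from the minimum at the reactant end of the path, by 0.5 kcal/mol, which counts as about the same.

Set against B3LYP-D3(BJ)/def2-SVP, M06-2X/def2-TZVP//B3LYP-D3(BJ)/def2-SVP raises the barrier, counted from the minimum at the reactant end of the path, by 6.4 kcal/mol, both in electronic energy in the gas phase.

Set against B3LYP-D3(BJ)/def2-SVP, ωB97M-V/def2-TZVP//B3LYP-D3(BJ)/def2-SVP raises the barrier, counted from the minimum at the reactant end of the path, by 6.4 kcal/mol, both in electronic energy in the gas phase.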